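Start at the reactant end of the path, with `C[BH-:6](C)[N+:4](C(F)F)=[C:3](C)C` as it stands. B6 carries two methyl groups and the hydrogen H6, four neighbours in all counting N4, and bears a formal negative charge. N4 bears the formal positive charge; it holds B6, a difluoromethyl group and, through a double bond, C3. The two fluorines stand on the carbon attached to N4. C3 carries two methyl groups and has no hydrogen on it.

The full step is `C[BH-:6](C)[N+:4](C(F)F)=[C:3](C)C>>C[B:6](C)[N:4](C(F)F)[CH:3](C)C`. On the right-hand side the former H6 is attached to C3, which now has four neighbours, and B6 is down to three: its two methyl groups and N4. C3, with the former H6 and its two methyl groups, makes an isopropyl group on N4. Both formal charges are gone. So H6-C3 forms, B6-H6 breaks, and C3-N4 drops to a single bond. B6 and C3 are both neighbours of N4. H6 passes from one neighbour of N4 to the other. The link between B6 and N4 is drawn on both sides of the arrow, and the difluoromethyl group and the four methyl groups are untouched in the drawing.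

The step drawn here, read from left to right, is a hydride shift from boron to carbon in the Lewis adduct of a borane and an imine. The step starts from the Lewis adduct of the borane and the imine, and the B-N bond stays; the saddle point and the path are computed here for that adduct alone, in the gas phase.

Anyone planning around this step wants to know how high the climb is, where on the path its top stands, and how far the changing bonds have come there. By bond order is meant the Wiberg bond order in the IAO basis, by charge the IAO charge. Here the level is B3LYP-D3(BJ)/def2-SVP in the gas phase, energies are told in electronic energy and a barrier is measured from the minimum at the reactant end of the path, save where something else is named.

Take H6 and its distance to C3, the atom it has to reach, and to B6, the atom it is bound to. 3% into the stretch of the path in which the bonds change, the electronic energy at B3LYP-D3(BJ)/def2-SVP in the gas phase stands at 19.9 kcal/mol above the minimum at the reactant end of the path; H6-C3 is 2.16 Å long (bond order 0.04), B6-H6 is 1.24 Å long (0.87).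

Now the top of the climb: where does the transition state lie? The transition state lies at 19% of the stretch of the path in which the bonds change. How much energy does it take to reach that point? The climb comes out as a 20.7 kcal/mol barrier at B3LYP-D3(BJ)/def2-SVP in the gas phase, in electronic energy, above the minimum at the reactant end of the path. The same climb is also given as a 21.4 kcal/mol barrier at ωB97M-V/def2-TZVP//B3LYP-D3(BJ)/def2-SVP in the gas phase, in electronic energy, above the minimum at the reactant end of the path.

And how far have the two bonds to H6 changed at that point? At the transition state the two forming and breaking bonds stand, on average, at 14% of their change in bond order; under 40% counts as early and over 60% as late, so it is early; the per cent of the stretch measures something else, the place on the way. Along the path the bonds change in one stage.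

Look again at H6, now past the transition state, with C3 and B6 in view. 73% into the stretch of the path in which the bonds change, the electronic energy at B3LYP-D3(BJ)/def2-SVP in the gas phase stands at 4.4 kcal/mol below the minimum at the reactant end of the path; H6-C3 is 1.14 Å long (bond order 0.81), B6-H6 is 1.79 Å long (0.10). The path goes on beyond the point at 73% of that stretch: the energy there is still 31.9 kcal/mol above the minimum at the product end of the path. For the whole step, the calculation finds a reaction energy of -36.3 kcal/mol at B3LYP-D3(BJ)/def2-SVP in the gas phase, in electronic energy, between the minima at the two ends of the path.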